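What could the forecaster see, and what stayed hidden from it? It saw the drawn structures and the bonds that change, and it saw no number from the calculation. So the drawing comes first, since everything else has to start from it: `O=C1CC[N+:1](=[CH2:8])[N-:2]1.CC(=O)OC[C:3]#[C:9]C>>CC(=O)OC[C:3]1=[C:9](C)[CH2:8][N:1]2CCC(=O)[N:2]21`.

As drawn, from left to right, this step is a 1,3-dipolar cycloaddition of an azomethine imine to an alkyne.

Partner A is `[CH2:8]=[N+:1]1CCC(=O)[N-:2]1`, which bears N1, N2 and C8, and partner B is `C[C:9]#[C:3]COC(C)=O`, which bears C3 and C9.

What can anyone read off this drawing? Partner A holds a five-membered ring with a carbonyl group. N1 bears a formal positive charge and a double bond to C8, which stands outside the ring. N2 is bonded to N1, bears a formal negative charge and is joined to the carbonyl carbon. Partner B has a triple bond between C3 and C9; C3 carries the acetoxymethyl group and C9 carries a methyl group. C8-C9 forms and N2-C3 forms. C8-N1 is drawn double in partner A and single in the product, and C9-C3 is drawn triple in partner B and double in the product. The product as drawn has two five-membered rings that share a nitrogen-nitrogen bond.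

A drawing holds no energy and no distance. Whatever stands between here and the first figure is expectation, and it has to be kept apart from what the calculation says.

What has to be known first is the height of the barrier. The forecaster reasoned that the ring carbonyl would temper the nucleophilicity of the anionic nitrogen. It reasoned that the alkyne would bring no strongly activating group. It thought that the loss of entropy on joining two fragments would add to the cost, with part of that already paid in the complex. From this the forecaster inferred one committed figure for the barrier.

The second thing to know is the shape of the saddle point. The forecaster expected the two forming bonds to differ in length. It reasoned that C8 should be the better acceptor end of the dipole and that C9 should be the better donor end of the alkyne. It expected carbon-carbon forming distances to run shorter than nitrogen-carbon ones. N2-C3 should then be the longer of the pair, and the forecaster committed to a length for each. The forecaster concluded that the transition state should be central.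

Now the figures, one question at a time. Any height needs a ground to stand on: what follows is free energy (low modes after Grimme, 1 M) at ωB97M-V/def2-TZVP on geometries from B3LYP-D3(BJ)/def2-SVP in the gas phase, with each barrier counted from the complex of the two partners, wherever nothing else is named.

How much rests on the choice of functional, with the structures left alone? Keeping the structures of the saddle point and of the minima on both sides as B3LYP-D3(BJ)/def2-SVP gave them, the barrier in free energy (low modes after Grimme, 1 M) above the complex of the two partners in the gas phase is 17.1 kcal/mol at B3LYP-D3(BJ)/def2-SVP, 20.6 kcal/mol at M06-2X/6-311+G(d,p), 15.3 kcal/mol at PBE0-D3(BJ)/def2-SVP, 19.1 kcal/mol at ωB97X-D/def2-SVP and 20.5 kcal/mol at ωB97M-V/def2-TZVP. The blind forecast of 24.0 kcal/mol for the barrier in free energy (low modes after Grimme, 1 M) above the complex of the two partners at ωB97M-V/def2-TZVP//B3LYP-D3(BJ)/def2-SVP in the gas phase lies 3.5 kcal/mol over the calculated value.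

What does the whole step come to, from one minimum to the other? The path carries a reaction energy of -42.7 kcal/mol in free energy (low modes after Grimme, 1 M) between the minima at the two ends of the path at ωB97M-V/def2-TZVP//B3LYP-D3(BJ)/def2-SVP in the gas phase.

Which pairing of frontier orbitals lies closer? The gap from the HOMO of partner B to the LUMO of partner A at B3LYP-D3(BJ)/def2-SVP, 5.4 eV, is smaller than the gap from the HOMO of partner A to the LUMO of partner B at B3LYP-D3(BJ)/def2-SVP, 6.5 eV.

What does it cost to deform each partner for the saddle point? The electronic distortion energy of partner B at B3LYP-D3(BJ)/def2-SVP in the gas phase, 14.0 kcal/mol, is larger than that of partner A, 12.4 kcal/mol. And what do the deformed partners get back from each other? The calculation has an electronic interaction energy of -24.3 kcal/mol between the two distorted partners at the transition state at B3LYP-D3(BJ)/def2-SVP in the gas phase.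

Then the geometry, bond by bond. The optimised saddle point has C8-C9 at 2.14 Å at the transition state. The forecast of 2.25 Å for C8-C9 is 0.11 Å longer than the calculated value and counts as a hit.

The other new bond comes in with N2-C3 at 2.34 Å. The forecast of 2.45 Å for N2-C3 is 0.11 Å longer than the calculated value and counts as a hit.

What do the same two bonds measure once the product has formed? The product minimum carries C8-C9 at 1.52 Å at the product end of the path and N2-C3 at 1.40 Å.

Does the path stop anywhere on its way there? Along the path the bonds change in one stage.

The remaining question needs a measure of bonding, and by bond order is meant the Wiberg bond order in the IAO basis, at B3LYP-D3(BJ)/def2-SVP. Where do the new bonds stand at the saddle point? The structure shows C8-C9 with a bond order of 0.36 at the transition state and N2-C3 with a bond order of 0.24. The two bonds drawn as multiple in the partners stand with C8-N1 with a bond order of 1.39 and C9-C3 with a bond order of 2.42.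

How far has each new bond come? C8-C9 has covered 35% of the way to its product bond order, and N2-C3 has covered 22% of the way to its product bond order. On average the two forming bonds stand at 29% of their change in bond order. The blind forecast that the transition state would be central does not hold: the saddle point is early.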